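Start with what you can read off the drawing: `Cl[C:7]([CH:5]=[CH2:8])=[CH2:4].CSC1=CC(=O)[CH:3]=[CH:6]C1=O>>CSC1=CC(=O)[C@@H:3]2[CH2:4][C:7](Cl)=[CH:5][CH2:8][C@@H:6]2C1=O`. On the left, C7 carries the chlorine and is bonded to C4 and C5, while C4 and C8 are the two bare methylene ends of the chain. In the ring on the right, C3 and C6 each stand next to a carbonyl carbon, and the methylthio group sits on the ring's other carbon-carbon double bond.

What must change? Two bonds form, C8-C6 and C4-C3. C5-C7 rises to a double bond, while C8-C5, C7-C4 and C6-C3 each drop to a single bond.

The step drawn here, read from left to right, is a Diels-Alder reaction.

The transition state is endo, and its reacting atoms form a ring of six atoms.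

How high should the climb be? The forecaster reasoned that the two carbonyls next to C3 and C6 would make that double bond strongly electron-poor. It expected the chlorine to weaken the diene only slightly. It thought the methylthio group would feed in electron density and raise the barrier a little.

And how far down should the step go? The forecaster argued that two new sigma bonds in place of two pi bonds should make the step strongly exothermic. It expected the ring's lost conjugation to temper that gain slightly.

Now you can turn to the calculation. Unless something else is named, barriers are counted from the separated molecules and given in electronic energy, in the gas phase, at ωB97M-V/def2-TZVP//B3LYP-D3(BJ)/def2-SVP. For this saddle point the calculation gives a barrier of 12.9 kcal/mol in electronic energy above the separated molecules at ωB97M-V/def2-TZVP//B3LYP-D3(BJ)/def2-SVP in the gas phase. The blind forecast of 15.0 kcal/mol for the barrier in electronic energy above the separated molecules at ωB97M-V/def2-TZVP//B3LYP-D3(BJ)/def2-SVP in the gas phase came out 2.1 kcal/mol too high.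

But which barrier do you mean? Take zero-point energy first, and you read a barrier of 14.6 kcal/mol in electronic energy with zero-point energy above the separated molecules at ωB97M-V/def2-TZVP//B3LYP-D3(BJ)/def2-SVP in the gas phase. What about enthalpy? Here the climb comes out as a barrier of 13.8 kcal/mol in enthalpy above the separated molecules at ωB97M-V/def2-TZVP//B3LYP-D3(BJ)/def2-SVP in the gas phase. And free energy? Now you have a barrier of 28.5 kcal/mol in free energy (harmonic, 1 atm) above the separated molecules at ωB97M-V/def2-TZVP//B3LYP-D3(BJ)/def2-SVP in the gas phase.

What is the treatment of low modes after Grimme? It places each vibration's entropy between that of a harmonic oscillator and that of a free rotor, closer to the rotor the softer the vibration. With it you find a barrier of 29.2 kcal/mol in free energy (low modes after Grimme, 1 atm) above the separated molecules at ωB97M-V/def2-TZVP//B3LYP-D3(BJ)/def2-SVP in the gas phase. Change the standard state, and the harmonic treatment offers a barrier of 26.6 kcal/mol in free energy (harmonic, 1 M) above the separated molecules at ωB97M-V/def2-TZVP//B3LYP-D3(BJ)/def2-SVP in the gas phase.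

What does the method do? Keeping the structures of the saddle point and of the minima on both sides as B3LYP-D3(BJ)/def2-SVP gave them, the barrier in electronic energy above the separated molecules in the gas phase is 5.4 kcal/mol at B3LYP-D3(BJ)/def2-SVP, 9.8 kcal/mol at M06-2X/6-311+G(d,p), 10.5 kcal/mol at ωB97X-D/def2-SVP and 12.9 kcal/mol at ωB97M-V/def2-TZVP.

Last comes the medium. At B3LYP-D3(BJ)/def2-SVP, in electronic energy, a conductor-like polarizable continuum model of acetonitrile in place of the gas phase lowers the barrier, counted from the separated molecules, by 1.1 kcal/mol. Turn to the second solvent, and at B3LYP-D3(BJ)/def2-SVP, in electronic energy, a conductor-like polarizable continuum model of toluene in place of the gas phase moves the barrier, counted from the separated molecules, by 0.6 kcal/mol: the two values count as about the same.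

Where does the step lead? Its ends show a -34.9 kcal/mol reaction energy in electronic energy between the minima at the two ends of the path at ωB97M-V/def2-TZVP//B3LYP-D3(BJ)/def2-SVP in the gas phase. The two sides have a -42.8 kcal/mol reaction energy in electronic energy between the separate, relaxed molecules of the two sides at ωB97M-V/def2-TZVP//B3LYP-D3(BJ)/def2-SVP in the gas phase. The blind forecast of -34.0 kcal/mol for the reaction energy in electronic energy between the separate, relaxed molecules of the two sides at ωB97M-V/def2-TZVP//B3LYP-D3(BJ)/def2-SVP in the gas phase came out 8.8 kcal/mol too high.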